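`C[C:4](C[NH:7][C:1]#N)=[O:5]`

Four atoms make up the ring in which the bonds change at the saddle point: C1, N7, C4 and O5. In the reactant `C[C:4](C[NH:7][C:1]#N)=[O:5]` the nitrogen N7 carries the cyano carbon C1 and is joined through a methylene group to the carbonyl carbon C4, which is double-bonded to O5.

What has to happen to reach `C[C:4]1([O:5][C:1]#N)C[NH:7]1`? N7-C4 forms and so does C1-O5, while N7-C1 breaks. C4-O5 drops to a single bond. The cyano group thus passes from nitrogen to oxygen, and the drawn product holds a ring of three members, made of the nitrogen, the methylene carbon and the former carbonyl carbon.

At which level were the structures found? The saddle point and the minima on both sides of it were optimised at B3LYP-D3(BJ)/def2-SVP in the gas phase. Every other level named below is a single point on those structures.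

How high does the saddle point stand above the reactant, and how does the number differ from level to level? A convention comes before any number: unless something else is named, an energy here is an electronic energy at B3LYP-D3(BJ)/def2-SVP in the gas phase, and a barrier is counted from the minimum at the reactant end of the path.

At the level of the optimisation itself, the calculation finds a barrier of 78.2 kcal/mol in electronic energy above the minimum at the reactant end of the path at B3LYP-D3(BJ)/def2-SVP in the gas phase.

What is left when the dispersion term is taken away? The single points then yield a barrier of 78.0 kcal/mol in electronic energy above the minimum at the reactant end of the path at B3LYP/def2-SVP//B3LYP-D3(BJ)/def2-SVP in the gas phase.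

What do the two levels with the other basis set say? One of them returns a barrier of 74.3 kcal/mol in electronic energy above the minimum at the reactant end of the path at M06-2X/def2-TZVP//B3LYP-D3(BJ)/def2-SVP in the gas phase. For the other, the result is a barrier of 74.7 kcal/mol in electronic energy above the minimum at the reactant end of the path at ωB97M-V/def2-TZVP//B3LYP-D3(BJ)/def2-SVP in the gas phase.

Where does the product end of the path stand? The optimised minima are separated by a 32.3 kcal/mol reaction energy in electronic energy between the minima at the two ends of the path at B3LYP-D3(BJ)/def2-SVP in the gas phase. With the dispersion term removed comes a 31.9 kcal/mol reaction energy in electronic energy between the minima at the two ends of the path at B3LYP/def2-SVP//B3LYP-D3(BJ)/def2-SVP in the gas phase. The remaining two levels show a 26.2 kcal/mol reaction energy in electronic energy between the minima at the two ends of the path at M06-2X/def2-TZVP//B3LYP-D3(BJ)/def2-SVP in the gas phase and a 29.3 kcal/mol reaction energy in electronic energy between the minima at the two ends of the path at ωB97M-V/def2-TZVP//B3LYP-D3(BJ)/def2-SVP in the gas phase.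

Now the shifts of the barrier against the level of the geometries, in the same order. As for dispersion, at B3LYP-D3(BJ)/def2-SVP, in electronic energy, the D3(BJ) dispersion term moves the barrier, counted from the minimum at the reactant end of the path, by 0.1 kcal/mol, which counts as about the same. Next, in electronic energy in the gas phase, the change from B3LYP-D3(BJ)/def2-SVP to M06-2X/def2-TZVP//B3LYP-D3(BJ)/def2-SVP lowers the barrier, counted from the minimum at the reactant end of the path, by 3.8 kcal/mol. Finally, in electronic energy in the gas phase, the change from B3LYP-D3(BJ)/def2-SVP to ωB97M-V/def2-TZVP//B3LYP-D3(BJ)/def2-SVP lowers the barrier, counted from the minimum at the reactant end of the path, by 3.5 kcal/mol.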